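How far can the median of a class stand in for one of its members? The question is put here to a single reaction, and the structures come first. The reactant `C[C@H:6]1C[N:9]1[CH3:3]` is a three-membered ring made of one nitrogen and two carbons. The nitrogen N9 carries a methyl group whose carbon is C3, and the ring carbon C6 carries a second methyl group and the hydrogen H6. With labels the reactant is written `C[C@H:6]1C[N:9]1[CH3:3]`. The products are `[CH2-:3][N+:9]1=[C:6](C)C1` and `[H][H]`. Reading the drawings side by side gives the bond changes. C3 gives up the hydrogen H3, so C3-H3 breaks. C6 gives up H6, so C6-H6 breaks. The two hydrogens leave as one molecule, so H6-H3 forms. In the drawn product N9 has a formal positive charge and a double bond to C6, while C3 is left as a methylene end with a formal negative charge. The small ring is kept. C3 and C6 are both bonded to N9, so the two departing hydrogens come from carbons that are separated by one atom.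

By what is this reaction grouped with others, and over which reactions are the statistics counted? The members of the class share this much: H6-H3 forms, C3-H3 and C6-H6 break, and N9-C3 changes its bond order, from one reactant molecule, in the data set of Grambow, Pattanaik and Green, computed anew at B3LYP-D3(BJ)/def2-SVP. Nothing else is shared by rule. The numbers of the class are counted over 35 of the reactions of this class from the data set of Grambow, Pattanaik and Green that we have computed anew, each with a path of our own that joins its two ends.

The geometry of the saddle point is taken up ahead of the energies. Where do the three reacting bonds stand at the transition states of the class? For the new bond between the hydrogens the statistics give a median H6-H3 length of 0.90 Å at the transition states of the class. For the two breaking bonds they give a median C3-H3 length of 1.89 Å and a median C6-H6 length of 1.72 Å. What do these statistics say for the present case when it is itself left out? For the hydrogen pair, the class card's estimate of 0.90 Å for H6-H3 at the transition state, made without this reaction, came out 0.01 Å too long. For the bond at the methyl carbon, the class card's estimate of 1.88 Å for C3-H3 at the transition state, made without this reaction, came out 0.04 Å too short. For the bond at the ring carbon, the class card's estimate of 1.72 Å for C6-H6 at the transition state, made without this reaction, came out 0.02 Å too short. The optimised saddle point of this reaction has lengths of 0.89 Å for H6-H3 and 1.92 Å for C3-H3 and 1.74 Å for C6-H6 at the transition state. Of the two breaking bonds, C6-H6 at the transition state, 1.74 Å, is shorter than C3-H3, 1.92 Å.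

How do the three bonds compare in progress? On the measure used, the bond orders are of Wiberg's kind, in the IAO basis, at B3LYP-D3(BJ)/def2-SVP. By that measure, H6-H3, C3-H3 and C6-H6 are about equally far along at the transition state, and this is a late transition state.

Now the energies, which need a convention: unless something else is named, an energy here is an electronic energy at ωB97M-V/def2-TZVP on geometries from B3LYP-D3(BJ)/def2-SVP in the gas phase, and a barrier is counted from the minimum at the reactant end of the path. The anchor is a median barrier of the class of 89.1 kcal/mol in electronic energy above the minimum at the reactant end of the path. Beside it stands a median reaction energy of the class of 76.6 kcal/mol in electronic energy. How close does such a number come to the barrier of this one reaction? In the comparison, the class card's estimate of 89.0 kcal/mol for the barrier in electronic energy above the minimum at the reactant end of the path at ωB97M-V/def2-TZVP//B3LYP-D3(BJ)/def2-SVP in the gas phase, made without this reaction, came out 1.2 kcal/mol too low. How good is the same procedure across the counted reactions? The test yields a mean absolute error of 5.1 kcal/mol for the card's own estimate of the barrier in electronic energy (the median of the other members), each member left out in turn. What remains is the reaction's own result. For the energy change from reactant to products the calculation finds a reaction energy of 77.9 kcal/mol in electronic energy between the minima at the two ends of the path at ωB97M-V/def2-TZVP//B3LYP-D3(BJ)/def2-SVP in the gas phase. The climb to the saddle point comes out as a barrier of 90.2 kcal/mol in electronic energy above the minimum at the reactant end of the path at ωB97M-V/def2-TZVP//B3LYP-D3(BJ)/def2-SVP in the gas phase.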